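How do these two molecules join into one ring, and what does the calculation say happens on the way?

We begin at the reactant end, with the structures as drawn: `C/[CH:6]=[N+:9](/C)[O-:4].C/[CH:5]=[CH:1]/[N+](=O)[O-]>>C[C@@H:6]1[N:9](C)[O:4][C@H:1]([N+](=O)[O-])[C@H:5]1C`. As drawn, from left to right, this step is a 1,3-dipolar cycloaddition of a nitrone to an alkene.

Take the left-hand molecule first. C6 carries a methyl group and a hydrogen, and it is double-bonded to N9. N9 carries a methyl group too, along with a positive formal charge, and O4, bonded to N9, carries a negative formal charge. Those three atoms form a chain, C6 to N9 to O4. In the second molecule, C5 carries a methyl group, C1 carries the nitro group, and C5 and C1 are joined by a double bond.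

Now read the right-hand side. The product holds a ring of five atoms. Walk round it and you meet C6, N9, O4, C1 and C5, then C6 again. C6 is now bonded to C5, and O4 is now bonded to C1. So two new bonds form, C6-C5 and O4-C1. C6-N9 drops to a single bond, and C5-C1 drops to a single bond. The methyl groups stay on C6, N9 and C5, and the nitro group stays on C1. The path traced here is the exo one, with the nitro group as the reference group.

Before we follow that path, two conventions. What follows is electronic energy at B3LYP-D3(BJ)/def2-SVP in the gas phase, with each barrier counted from the complex of the two partners, wherever nothing else is named. Bond orders are Wiberg bond orders in the IAO basis.

Where does the transition state lie on the path? The transition state lies at 43% of the stretch of the path in which the bonds change. The climb up to that saddle point comes to a barrier of 14.7 kcal/mol at B3LYP-D3(BJ)/def2-SVP in the gas phase, in electronic energy, above the complex of the two partners. A second level gives a barrier of 18.9 kcal/mol at ωB97M-V/def2-TZVP//B3LYP-D3(BJ)/def2-SVP in the gas phase, in electronic energy, above the complex of the two partners.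

Which of the two new bonds has come further at that point? At the transition state, O4-C1 is less advanced than C6-C5. How far has the change gone there? The two forming bonds have made 39% of their change in bond order at the transition state, on average: by that measure (under 40% early, over 60% late) it is early; where it lies on the way, in per cent of the stretch, is another measure.

Next, the distances C6-C5 and O4-C1 on the other side of the saddle point. 49% of the way along the stretch of the path in which the bonds change, the electronic energy at B3LYP-D3(BJ)/def2-SVP in the gas phase lies 14.1 kcal/mol above the complex of the two partners; C6-C5 measures 1.96 Å (bond order 0.58), O4-C1 measures 2.11 Å (0.38).

Do these two bonds change together or one after the other? Along the path O4-C1 lags behind C6-C5. C6-C5 is half changed at 44% of the stretch of the path in which the bonds change. O4-C1 is half changed at 63% of that stretch. The path has a single stage.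

One point remains for C6-C5 and O4-C1. 98% of the way along the stretch of the path in which the bonds change, the electronic energy at B3LYP-D3(BJ)/def2-SVP in the gas phase lies 14.0 kcal/mol below the complex of the two partners; C6-C5 measures 1.57 Å (bond order 0.95), O4-C1 measures 1.48 Å (0.94). At 98% of that stretch the path is not yet at its end: the energy there lies 9.0 kcal/mol above the minimum at the product end of the path. The step has a reaction energy of -23.0 kcal/mol at B3LYP-D3(BJ)/def2-SVP in the gas phase, in electronic energy, between the minima at the two ends of the path.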